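Start on the left of `O=C(C(F)(F)F)/[CH:8]=[CH:1]/[O:7][CH2:6][C:9]#[CH:2]>>O=C(C(F)(F)F)[C@@H:8]([CH:2]=[C:9]=[CH2:6])[CH:1]=[O:7]`, with what sits on the reacting atoms. C8 carries a trifluoroacetyl group and one hydrogen, and a double bond joins it to C1. C1 carries one hydrogen and the ether oxygen O7, and the double bond is drawn trans. O7 is bonded to C6, a methylene carbon, and C6 is bonded to C9, the inner carbon of a terminal alkyne. C2 is the outer alkyne carbon and bears one hydrogen. The six atoms C8, C1, O7, C6, C9 and C2 make one open chain, with C8 and C2 as its two ends. Beyond the hydrogens, the trifluoroacetyl group on C8 is the one substituent on this chain.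

As drawn, from left to right, this step is a propargyl Claisen-type [3,3]-sigmatropic rearrangement to an allene.

Reading the two sides against each other, one bond forms, one breaks and four change order. The two ends of the chain are joined: C8-C2 forms. At the oxygen, O7-C6 breaks, and the three-carbon unit of C6, C9 and C2 is no longer attached through oxygen. C1-O7 rises to a double bond, and C8-C1 drops to a single bond. C6-C9 rises to a double bond, and C9-C2 drops from a triple bond to a double bond. At the saddle point the six reacting atoms form a ring, and the carbonyl of the trifluoroacetyl group is s-cis to the reacting C8-C1 double bond.

The product `[CH2:6]=[C:9]=[CH:2][C@@H:8]([CH:1]=[O:7])C(=O)C(F)(F)F` has an aldehyde, with C1 bearing hydrogen and O7, and an allene, with C2, C9 and C6 in a row and C6 as a methylene end. C8 is now a stereocentre: it bears hydrogen, the trifluoroacetyl group, the aldehyde carbon C1 and the allene carbon C2.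

In this class one molecule passes through the saddle point; level, geometries and harmonic frequencies: B3LYP-D3(BJ)/def2-SVP; an ideal gas, 298.15 K, 1 atm; barriers count from the reactant at its lowest located minimum. From electronic to Gibbs free energy a barrier adds three changes: zero-point energy, thermal enthalpy, and entropy times minus the temperature. 30.3 kcal/mol in electronic energy, 29.4 kcal/mol in free energy: a correction of -0.9 kcal/mol. 177 reactions counted for the class: a median correction of -0.6 kcal/mol, four in five between -1.4 kcal/mol and +0.5 kcal/mol; here it lies inside that range. Taking 0.6 kcal/mol off the electronic barrier of each of these reactions gave the one in free energy to within 1.1 kcal/mol in at least four cases in five: the margin to keep. Here: 29.7 kcal/mol with the median correction, 29.4 kcal/mol by the calculation: 0.3 kcal/mol apart, inside the margin.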